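`C[C:1](=[CH2:6])/[CH:8]=[CH:9]/Cl.N#C[C:5]#[CH:3]`

Six carbon atoms make up the ring of reacting atoms at the saddle point: C6, C1, C8 and C9 of `C[C:1](=[CH2:6])/[CH:8]=[CH:9]/Cl`, and C5 and C3 of `N#C[C:5]#[CH:3]`. In the chlorodiene, C1 carries a methyl group and a double bond to the methylene carbon C6. C8 and C9 share the other double bond, and C9 bears the chlorine atom. In the alkyne, C5 carries the cyano group and C3 a hydrogen atom.

The product `C[C:1]1=[CH:8][C@H:9](Cl)[C:5](C#N)=[CH:3][CH2:6]1` tells which bonds must change. C6-C3 forms and C9-C5 forms, so the methylene end meets the unsubstituted alkyne carbon and the chlorinated end meets the cyano-bearing one. C6-C1 drops to a single bond and C8-C9 drops to a single bond, while C1-C8 rises to a double bond. The triple bond of the alkyne is drawn as a double bond in the product, so the new carbocycle holds two double bonds.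

All stationary points of this step were optimised at B3LYP-D3(BJ)/def2-SVP, and every other level enters as a single point on those structures. How high is the barrier at the level of the optimisation? What does each of the other levels do to that number, and what does the dispersion term contribute?

A convention comes before any energy: what follows is electronic energy at B3LYP-D3(BJ)/def2-SVP in the gas phase wherever nothing else is named, with each barrier counted from the separated molecules.

The shifts are taken in the order of the level names, beginning with the dispersion term. In the computed energies, at B3LYP-D3(BJ)/def2-SVP, in electronic energy, the D3(BJ) dispersion term lowers the barrier, counted from the separated molecules, by 7.5 kcal/mol. The next level keeps the basis set of the optimisation: set against B3LYP-D3(BJ)/def2-SVP, ωB97X-D/def2-SVP//B3LYP-D3(BJ)/def2-SVP raises the barrier, counted from the separated molecules, by 5.1 kcal/mol, both in electronic energy in the gas phase. For the following level the calculation finds that, set against B3LYP-D3(BJ)/def2-SVP, M06-2X/6-311+G(d,p)//B3LYP-D3(BJ)/def2-SVP raises the barrier, counted from the separated molecules, by 6.1 kcal/mol, both in electronic energy in the gas phase. For the remaining level, set against B3LYP-D3(BJ)/def2-SVP, M06-2X/def2-TZVP//B3LYP-D3(BJ)/def2-SVP raises the barrier, counted from the separated molecules, by 7.3 kcal/mol, both in electronic energy in the gas phase.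

The barriers themselves come next. At the level of the optimisation the calculation gives a 12.4 kcal/mol barrier in electronic energy above the separated molecules at B3LYP-D3(BJ)/def2-SVP in the gas phase. Leaving out the dispersion term yields a 19.9 kcal/mol barrier in electronic energy above the separated molecules at B3LYP/def2-SVP//B3LYP-D3(BJ)/def2-SVP in the gas phase. The single point that comes next returns a 17.5 kcal/mol barrier in electronic energy above the separated molecules at ωB97X-D/def2-SVP//B3LYP-D3(BJ)/def2-SVP in the gas phase. Then comes an 18.5 kcal/mol barrier in electronic energy above the separated molecules at M06-2X/6-311+G(d,p)//B3LYP-D3(BJ)/def2-SVP in the gas phase. The series of barriers closes with a 19.7 kcal/mol barrier in electronic energy above the separated molecules at M06-2X/def2-TZVP//B3LYP-D3(BJ)/def2-SVP in the gas phase.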